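Two bonds have to be made in `O=c1o[cH:4][cH:6][cH:9][cH:5]1.CS[CH:3]=[CH2:7]>>CS[C@H:3]1[C@H:4]2OC(=O)[C@H:5]([CH:9]=[CH:6]2)[CH2:7]1`: C5-C7 and C4-C3. No bond is drawn as breaking outright. Reading the labels, C4 is the ring carbon next to the ring oxygen, C5 is the ring carbon next to the carbonyl carbon, C3 carries the sulfur with its methyl group, and C7 is the methylene end of the alkene. The rest of the bonding has to shift around those two new bonds: C7-C3 drops to a single bond, C5-C9 drops to a single bond, C6-C4 drops to a single bond, and C9-C6 rises to a double bond. The product is a bridged bicycle, a six-membered carbon ring spanned by the ester group. As drawn, from left to right, this step is a Diels-Alder reaction of a 2-pyrone with an alkene.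

As someone planning a reaction, I want a number for the climb. How high is the saddle point on the way to this bicycle? And how much does that number change with the level used?

The saddle point and the minima on both sides were optimised once, at B3LYP-D3(BJ)/def2-SVP, in gas phase; every other level here is a single point on those geometries. Barriers are counted from the separated molecules; unless something else is named they are given in electronic energy, in the gas phase, at B3LYP-D3(BJ)/def2-SVP.

Take the shifts in turn, beginning with a change of basis set alone: going from B3LYP-D3(BJ)/def2-SVP to B3LYP-D3(BJ)/6-31G(d)//B3LYP-D3(BJ)/def2-SVP, in electronic energy in the gas phase, moves the barrier, counted from the separated molecules, by 0.4 kcal/mol, which counts as about the same. Now return to the basis set of the geometry's own level and change the functional: going from B3LYP-D3(BJ)/def2-SVP to B3LYP/def2-SVP//B3LYP-D3(BJ)/def2-SVP, in electronic energy in the gas phase, raises the barrier, counted from the separated molecules, by 10.9 kcal/mol. The third level differs in both functional and basis set: going from B3LYP-D3(BJ)/def2-SVP to ωB97X-D/6-311+G(d,p)//B3LYP-D3(BJ)/def2-SVP, in electronic energy in the gas phase, raises the barrier, counted from the separated molecules, by 5.7 kcal/mol.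

Now the barriers themselves. The two molecules start from a barrier of 18.1 kcal/mol at B3LYP-D3(BJ)/def2-SVP in the gas phase, in electronic energy, above the separated molecules. Taking the single points in the same order, the first one gives a barrier of 17.7 kcal/mol at B3LYP-D3(BJ)/6-31G(d)//B3LYP-D3(BJ)/def2-SVP in the gas phase, in electronic energy, above the separated molecules. The second one gives a barrier of 29.0 kcal/mol at B3LYP/def2-SVP//B3LYP-D3(BJ)/def2-SVP in the gas phase, in electronic energy, above the separated molecules. The third closes the row with a barrier of 23.8 kcal/mol at ωB97X-D/6-311+G(d,p)//B3LYP-D3(BJ)/def2-SVP in the gas phase, in electronic energy, above the separated molecules.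

What about the two ends of the path, the separated molecules and the bicycle `CS[C@@H]1C[C@H]2C=C[C@@H]1OC2=O`? The step opens this row with a -24.0 kcal/mol reaction energy at B3LYP-D3(BJ)/def2-SVP in the gas phase, in electronic energy, between the separate, relaxed molecules of the two sides. Next stands a -25.0 kcal/mol reaction energy at B3LYP-D3(BJ)/6-31G(d)//B3LYP-D3(BJ)/def2-SVP in the gas phase, in electronic energy, between the separate, relaxed molecules of the two sides. After that comes a -14.5 kcal/mol reaction energy at B3LYP/def2-SVP//B3LYP-D3(BJ)/def2-SVP in the gas phase, in electronic energy, between the separate, relaxed molecules of the two sides. The row ends on a -27.9 kcal/mol reaction energy at ωB97X-D/6-311+G(d,p)//B3LYP-D3(BJ)/def2-SVP in the gas phase, in electronic energy, between the separate, relaxed molecules of the two sides.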